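`CO[CH:2]=[C:5]=O.CC[C:1](C)=[C:6]=O>>CC[C@@:1]1(C)[C:5](=O)[C@H:2](OC)[C:6]1=O`

`CC[CH:2]=[C:5]=O.CC[C:1](C)=[C:6]=O>>CC[C@H:2]1[C:5](=O)[C@:1](C)(CC)[C:6]1=O`

The pair shown is made of two reactions of a single class: from left to right as drawn, a [2+2] cycloaddition of two ketenes to a cyclobutane-1,3-dione each time.

Both reactions share one partner on the left-hand side: a ketene in which C1 carries a methyl group and an ethyl group and is doubly bonded to C6, the carbon that holds the oxygen. Beside it stands a second ketene, with C2 doubly bonded to C5, and C2 carrying one hydrogen and one further group. The right-hand side of each reaction is a single molecule, a four-membered carbon ring with two carbonyl groups. Its ring atoms stand in the order C1, C5, C2, C6, with oxygen doubly bonded to C5 and to C6. For both members, C2-C6 forms and C5-C1 forms. The carbon-carbon double bonds of the ketenes are gone: C2-C5 drops to a single bond, and C1-C6 drops to a single bond. One group is changed. The methoxy member has a methoxy group on C2, attached through its oxygen; the ethyl member has an ethyl group on C2, attached through its carbon. On both sides of both reactions this group stands directly on C2, an atom whose bonds change: on the left on the ketene carbon, on the right on the ring carbon between the two carbonyl carbons.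

The same structures, those optimised in the gas phase, are used in both media; both reaction energies are defined alike: the difference between the separate, relaxed molecules of the two sides, with the left-hand side subtracted; a difference of 1.0 kcal/mol or less is too close to call; above that, the lower reaction energy is the more negative or less positive one; what is compared throughout is the electronic reaction energy at B3LYP-D3(BJ)/def2-SVP. The methoxy member's reaction energy in the gas phase amounts to -36.6 kcal/mol, the ethyl member's to -32.5 kcal/mol; the difference comes to 4.1 kcal/mol, and the lower value belongs to the methoxy member. The reaction energies in a conductor-like polarizable continuum model of toluene are -37.9 kcal/mol (the methoxy member) and -33.8 kcal/mol (the ethyl member); the difference comes to 4.1 kcal/mol, and the lower value belongs to the methoxy member. Run the ethyl member's reaction forwards and the methoxy member's backwards, on paper: the energy of that exchange is the ethyl member's reaction energy less the methoxy member's. The step from the gas phase to the conductor-like model of toluene changes the reaction energy of the methoxy member by -1.3 kcal/mol and that of the ethyl member by -1.3 kcal/mol: the difference stays at +4.1 kcal/mol, the same to the tenth. In this class, where 31 pairs of 32 reactions are counted, 0.1 kcal/mol is the median size of a difference's change, 1.3 kcal/mol that of a reaction energy's shift; in eight pairs out of ten the change is 0.2 kcal/mol or less; a lower member is named in the gas phase in 25 pairs; in the conductor-like model of toluene that member stays lower in 24, gives way in none, and the call is too close in 1; that count includes this pair. If a further pair from the class is to be judged, the difference in the gas phase serves as the estimate in the conductor-like model of toluene, to within 0.2 kcal/mol eight times out of ten; of the 25 ranked pairs the ranking survives in 24; for a single reaction energy the median shift is 1.3 kcal/mol, two times the difference's 0.1 kcal/mol or more; the accuracy of the continuum model is not what these counts test. The rule holds exactly here: the difference is the same to the tenth at both settings; in the gas phase as in the conductor-like model of toluene, the lower reaction energy belongs to the methoxy member.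

How often such an estimate holds was counted on some computed cases of the class; for further cases it may hold less often.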